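The forecaster could see two drawings and the list of bonds that change, and nothing of the calculation. The reactant is `C#C[C@H:4]1[NH:8][C@H:5]1C#N`, a three-membered ring made of C4, N8 and C5. C4 carries an ethynyl group, C5 carries a cyano group and the hydrogen H5. The product is `C#C[CH2:4][NH:8][C+:5]=C=[N-]`, an open chain. Between the two drawings C4-C5 breaks, C5-H5 breaks and C4-H5 forms. N8 stays bonded to both carbons. In the product C5 is drawn with a positive charge and the nitrogen of the former cyano group with a negative one. No length, no energy and no charge was on view.

From these drawings the forecaster reasoned that C5 becomes a divalent carbon in the product. It reasoned that such a carbon is costly even with the lone pair of N8 and the cyano group beside it to help. The forecaster thought that opening the small ring would give some of that cost back. It argued that three bonds would have to be partly made or partly broken at the saddle point, and it expected a barrier to suit. The forecaster judged the product to lie above the reactant, and it concluded that the transition state should look like the product. It pictured H5 closer to C4 than to C5 at that point, and its two guessed lengths for the bonds to H5 should be read that way.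

Bond orders (Wiberg, IAO basis) and IAO charges are ours, at B3LYP-D3(BJ)/def2-SVP on the geometries of the data set of Grambow, Pattanaik and Green, as is any energy named at that level. The saddle point and the energies at B97-D3/def2-mSVP are that set's own: enthalpies in the gas phase, each side as the set optimised it. The set checked that the motion of the imaginary mode fits the bonds that change, and it reports no path followed down from the saddle point.

Geometry comes first, and the hydrogen is the place to look. In the optimised ring there is a C5-H5 distance of 1.09 Å in the reactant, an ordinary bond of carbon to hydrogen. The three reacting atoms C4, C5 and H5 form a ring of three at the saddle point, and on the receiving side of it the calculation finds a C4-H5 distance of 1.23 Å at the transition state. On that bond, the forecast of 1.32 Å for C4-H5 came out 0.09 Å too long, which counts as a hit. For scale, the finished bond shows a C4-H5 distance of 1.10 Å in the product. On the giving side the saddle point has a C5-H5 distance of 1.49 Å at the transition state. The forecast of 1.40 Å for C5-H5 came out 0.09 Å too short, which counts as a hit.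

The ring bond is the third item. The reactant has a C4-C5 distance of 1.52 Å in the reactant, and beside it stands a C4-C5 distance of 1.95 Å at the transition state.

Lengths are one measure, bond orders another. The computed structure shows C4-H5 with a bond order of 0.59, and the bond order of C5-H5 at the transition state, 0.30, and that of C4-C5, 0.35, are about the same. As shares of the whole change, C4-H5 has made 64% of its change in bond order at the transition state, C5-H5 has made 67% of its change in bond order, and C4-C5 has made 63% of its change in bond order. On average the three forming and breaking bonds stand at 65% of their change in bond order. As to where that puts the saddle point between the two sides, the blind forecast that the transition state would be late holds: the transition state is late.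

The energies remain. The step comes out with a 17.4 kcal/mol reaction energy. For the way back there is a reverse barrier above the product that comes to 51.9 kcal/mol. In the forward direction the data set has a barrier of 69.3 kcal/mol above the reactant. The blind forecast of 52.0 kcal/mol for the barrier came out 17.3 kcal/mol too low.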